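On seeing `C/[C:4](c1ccc(Cl)cc1)=[S+:9]\[O-:2].FC(F)(F)[C:3]#[CH:6]>>C[C@:4]1(c2ccc(Cl)cc2)[S:9][O:2][C:3](C(F)(F)F)=[CH:6]1`, the forecaster pictured a bent three-atom unit of C4, S9 and O2 closing onto the alkyne.

The step drawn here, read from left to right, is a 1,3-dipolar cycloaddition of a sulfine (a thiocarbonyl oxide) to an alkyne.

Partner A is `C/[C:4](=[S+:9]\[O-:2])c1ccc(Cl)cc1`, which bears O2, C4 and S9, and partner B is `[CH:6]#[C:3]C(F)(F)F`, which bears C3 and C6. C4 carries a methyl group and a chloroaryl ring, C3 carries the trifluoromethyl group, and C6 is the terminal carbon. Two bonds form, C4-C6 and O2-C3, and they close a five-membered ring of C4, S9, O2, C3 and C6. C6-C3 drops to a double bond, and C4-S9 drops to a single bond.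

Which new bond should be the shorter at the saddle point? The forecaster reasoned that the trifluoromethyl group would lower the empty orbital of partner B and concentrate it on C6. It reasoned that the occupied orbital of partner A would have its largest lobe on C4. The forecaster concluded that the contact between C4 and C6 should dominate. It judged that O2-C3 would trail, with the oxygen end the weaker nucleophile.

What should the climb cost? The forecaster argued that an alkyne would be a sluggish partner, since its stiff linear framework would have to bend. It expected the quaternary centre forming at C4 to add to the cost. The forecaster reasoned that lost translational and rotational freedom would also appear in the free energy.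

Where should the saddle point lie along the path? The forecaster pictured long forming bonds and a partly bent alkyne, with charge transfer already under way. It concluded that the transition state should sit centrally between reactant and product.

Now the geometry. The optimised saddle point has C4-C6 measuring 2.26 Å at the transition state, and the forecast of 2.15 Å for C4-C6 was 0.11 Å too short, which counts as a hit.

The oxygen side comes next, with O2-C3 measuring 2.07 Å. The forecast of 2.50 Å for O2-C3 was 0.43 Å too long. The finished ring has C4-C6 measuring 1.52 Å at the product end of the path and O2-C3 measuring 1.35 Å.

How far have the bonds come at the saddle point? Charges are IAO charges and bond orders are Wiberg bond orders in the IAO basis, at B3LYP-D3(BJ)/def2-SVP. The bond order of C4-C6 at the transition state, 0.31, and that of O2-C3, 0.31, are about the same. The bonds of the three-atom unit and the alkyne carry a bond order of 1.25 for C4-S9 at the transition state, a bond order of 2.48 for C6-C3 and a bond order of 1.14 for S9-O2. C4-C6 has made 31% of its change in bond order, and O2-C3 has made 29% of its change in bond order. On average the two forming bonds stand at 30% of their change in bond order. The blind forecast that the transition state would be central does not hold: this is an early transition state.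

What remains is the energy. Unless something else is named, an energy here is a free energy (low modes after Grimme, 1 M) at ωB97M-V/def2-TZVP on geometries from B3LYP-D3(BJ)/def2-SVP in the gas phase, and a barrier is counted from the complex of the two partners. Across the whole step the calculation has a reaction energy of -43.0 kcal/mol in free energy (low modes after Grimme, 1 M) between the minima at the two ends of the path at ωB97M-V/def2-TZVP//B3LYP-D3(BJ)/def2-SVP in the gas phase.

Reaching the saddle point means reshaping both molecules. The electronic distortion energy of partner B at B3LYP-D3(BJ)/def2-SVP in the gas phase, 10.1 kcal/mol, is smaller than that of partner A, 13.0 kcal/mol. Set against that cost stands an electronic interaction energy of -12.7 kcal/mol between the two distorted partners at the transition state at B3LYP-D3(BJ)/def2-SVP in the gas phase. The 13.0 kcal/mol of electronic energy to distort partner A, the 10.1 kcal/mol of electronic energy to distort partner B and the electronic interaction energy of -12.7 kcal/mol between them add up to the barrier of 10.4 kcal/mol in electronic energy above the separated molecules at B3LYP-D3(BJ)/def2-SVP in the gas phase.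

Last comes the climb from the complex, where the computed value is a barrier in free energy (low modes after Grimme, 1 M) above the complex of the two partners at ωB97M-V/def2-TZVP//B3LYP-D3(BJ)/def2-SVP in the gas phase that comes to 24.9 kcal/mol. The blind forecast of 28.0 kcal/mol for the barrier in free energy (low modes after Grimme, 1 M) above the complex of the two partners at ωB97M-V/def2-TZVP//B3LYP-D3(BJ)/def2-SVP in the gas phase was 3.1 kcal/mol too high.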